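Put yourself where the forecaster stood. What could it see? The structures, the bonds that change, the level and the medium. What could it not see? Any number from the calculation. You start from the same place, so here is the step: `C[C:4](C)=[N+:1]=[N-:2].Fc1ccc(C[C:6]#[CH:3])cc1>>C[C:4]1(C)[N:1]=[N:2][CH:3]=[C:6]1Cc1ccc(F)cc1`.

The step drawn here, read from left to right, is a 1,3-dipolar cycloaddition of a diazo compound to an alkyne. Partner A is `C[C:4](C)=[N+:1]=[N-:2]`, which bears N1, N2 and C4, and partner B is `[CH:3]#[C:6]Cc1ccc(F)cc1`, which bears C3 and C6.

Read the drawing slowly. C4 bears two methyl groups and is bonded to N1, and N1 is bonded to N2. C3 is the terminal alkyne carbon. C6 is the inner alkyne carbon, and it carries a methylene link to a para-fluorophenyl ring. Two bonds form, C4-C6 and N2-C3, so a ring of five atoms closes. In that ring C4 keeps both methyl groups and stands next to C6.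

How would a forecaster reason from here? The forecaster reasoned that the two methyl groups would make partner A a strongly nucleophilic dipole. The forecaster judged that partner B would be an ordinary triple bond with no strong acceptor attached. The forecaster expected the filled orbital of partner A and the empty orbital of partner B to control the reaction. The forecaster reasoned that this orientation would set the methyl groups beside the benzyl group. The forecaster thought that it would also pair the richer dipole end with the more substituted alkyne carbon. Both effects should raise the barrier somewhat.

And the geometry? The forecaster thought that the methyl groups and the benzyl group would push C4 and C6 apart. The forecaster expected C4-C6 to be a bit longer than usual, and it expected N2-C3 to be somewhat shorter than C4-C6. The forecaster reasoned that an unactivated alkyne and a strongly exothermic reaction should place the transition state early, with both forming bonds still long.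

Now turn to the calculation. The setting, unless another is named: enthalpy, ωB97M-V/def2-TZVP//B3LYP-D3(BJ)/def2-SVP, the gas phase, with a barrier measured from the separated molecules.

What does the whole step release? The calculation gives a -57.2 kcal/mol reaction energy in enthalpy between the separate, relaxed molecules of the two sides at ωB97M-V/def2-TZVP//B3LYP-D3(BJ)/def2-SVP in the gas phase.

What shape has the path? The path runs in one stage.

How high is the pass? In the calculation, one set of structures, the saddle point and the minima on both sides as optimised at B3LYP-D3(BJ)/def2-SVP, gives a barrier in enthalpy above the separated molecules in the gas phase of 10.2 kcal/mol at B3LYP-D3(BJ)/def2-SVP, 18.5 kcal/mol at B3LYP/6-31G(d), 13.1 kcal/mol at ωB97X-D/6-311+G(d,p), 15.4 kcal/mol at ωB97X-D/def2-TZVP and 13.5 kcal/mol at ωB97M-V/def2-TZVP. The blind forecast of 15.0 kcal/mol for the barrier in enthalpy above the separated molecules at ωB97M-V/def2-TZVP//B3LYP-D3(BJ)/def2-SVP in the gas phase came out 1.5 kcal/mol too high, which counts as a hit.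

Next, stand at the saddle point and start with the carbon-carbon bond. The optimised structure has a C4-C6 distance of 2.33 Å at the transition state. The forecast of 2.30 Å for C4-C6 came out 0.03 Å too short, which counts as a hit.

Now take the carbon-nitrogen bond. Here the saddle point has an N2-C3 distance of 2.27 Å. The forecast of 2.20 Å for N2-C3 came out 0.07 Å too short, which counts as a hit.

And the finished ring? It has a C4-C6 distance of 1.51 Å at the product end of the path and an N2-C3 distance of 1.43 Å.

Lengths alone leave you short of a full view, so look at the electrons too. Bond orders are Wiberg bond orders in the IAO basis and charges are IAO charges, at B3LYP-D3(BJ)/def2-SVP. The bond order of C4-C6 at the transition state, 0.27, and that of N2-C3, 0.27, are about the same.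

What of the bonds the molecules brought with them? The saddle point has a bond order of 1.28 for C4-N1 at the transition state, a bond order of 2.56 for C6-C3 and a bond order of 2.27 for N1-N2.

Has charge crossed between the partners? Partner A has given up 0.12 e of charge at the transition state, and partner B has taken up 0.12 e of charge at the transition state.

How far along are the new bonds, then? C4-C6 stands at 28% of its change in bond order at the transition state, and N2-C3 stands at 24% of its change in bond order. On average the two forming bonds stand at 26% of their change in bond order. The blind forecast that the transition state would be early holds: the saddle point is early.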